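`Cl[C:6]#[N+:9][O-:1].CS(=O)(=O)[C:3]#[N:5]>>CS(=O)(=O)[c:3]1[o:1][n:9][c:6](Cl)[n:5]1`

`Br[C:6]#[N+:9][O-:1].CS(=O)(=O)[C:3]#[N:5]>>CS(=O)(=O)[c:3]1[o:1][n:9][c:6](Br)[n:5]1`

Taken from left to right as drawn, the one reaction is a 1,3-dipolar cycloaddition of a nitrile oxide to a cyano group and so is the other.

Both the chloro member and the bromo member use the same cyano partner: a methyl group on a sulfonyl sulfur that carries two oxygens, with C3 bonded to that sulfur and triple-bonded to N5. The other molecule on each left-hand side is a nitrile oxide, a chain of C6, N9 and O1. C6 is triple-bonded to N9, N9 carries a formal plus charge, and O1, bonded to N9, carries a formal minus charge. Each right-hand side holds one molecule, a five-membered ring of C3, O1, N9, C6 and N5, with no formal charges on its atoms. The new bonds are C6-N5 and O1-C3, and they close that ring. The triple bonds C6-N9 and N5-C3 are gone; those atom pairs are joined by ring bonds on the right-hand side. The one changed group is the halogen on C6: a chlorine atom in the chloro member, a bromine atom in the bromo member. On the left-hand side it is bonded to C6 of the nitrile oxide, and on the right-hand side to C6 of the ring. On both sides, then, it stands directly on an atom whose bonds change.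

Reaction energies are ranked with their signs, the more negative being the lower, and not ranked at 1.0 kcal/mol or less apart; structures are not part of the comparison: reactants and products are those of B3LYP-D3(BJ)/def2-SVP, and so are the harmonic frequencies; a reaction energy is, for both members, the difference between the separate, relaxed molecules of the two sides, left-hand side subtracted from right-hand side; the reaction energies compared come from the single level B3LYP-D3(BJ)/def2-SVP, for the gas phase; in the free energies the temperature is 298.15 K and each molecule is an ideal gas at 1 atm; two molecules end as one in both reactions: translation and rotation are given up for vibration, a loss of entropy that the free energy counts and the electronic energy does not.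

The reaction energies in electronic energy are -65.8 kcal/mol (the chloro member) and -62.3 kcal/mol (the bromo member), so that the chloro member lies 3.5 kcal/mol lower.

In free energy, -49.9 kcal/mol is computed as the reaction energy of the chloro member, -46.4 kcal/mol as that of the bromo member; the chloro member's reaction energy is the lower of the two, by 3.5 kcal/mol.

The difference, the bromo member's reaction energy less the chloro member's, is what a formal exchange would cost or give: the bromo member's reaction forwards together with the chloro member's backwards.

Between electronic energy and free energy the shifts in reaction energy are +15.9 kcal/mol for the chloro member, +15.9 kcal/mol for the bromo member; the difference is +3.5 kcal/mol both times: unchanged to the tenth.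

Within the class (60 counted pairs from 45 reactions), the median sizes are 17.7 kcal/mol for the shift of a reaction energy and 0.5 kcal/mol for the change of a difference; in eight pairs out of ten the change stays at 1.3 kcal/mol or less; 39 pairs can be ranked in electronic energy, and in free energy the ranking is unchanged in 31, reversed in none and lost, as too close, in 8; that count includes this pair.

If a further pair from the class is to be judged, the difference in free energy can be put equal to the one in electronic energy, a rule that is off by 1.3 kcal/mol or less eight times out of ten; of the 39 ranked pairs the ranking survives in 31; for a single reaction energy the median shift is 17.7 kcal/mol, two times the difference's 0.5 kcal/mol or more; agreement between the two settings is counted; the accuracy of the harmonic treatment is a separate matter.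

The rule holds exactly here: the difference is the same to the tenth at both settings; the ranking is the same both times: the chloro member lies lower in electronic energy and in free energy.

How often such an estimate holds was counted on some computed cases of the class; for further cases it may hold less often.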